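`Fc1ccccc1C(c1ccccc1F)[S@@H+:9][SiH2-:3]>>Fc1ccccc1C(c1ccccc1F)[S:9][SiH3:3]`

`CCC(CC)[S@@H+:9][SiH2-:3]>>CCC(CC)[S:9][SiH3:3]`

The two reactions drawn here belong to one class: read from left to right, each is a shift of a hydrogen from sulfur to silicon in the Lewis adduct of a silylene with a single thiol molecule, the second half of the insertion into the S-H bond, computed in the gas phase.

Both reactions share the same reacting core. S9 bears a formal positive charge and is bonded to H9, to Si3 and to one carbon of the organic part. Si3 bears a formal negative charge and carries two hydrogens besides H9's future place on it. In each reaction the Si3-H9 bond forms and the S9-H9 bond breaks, and H9 passes from sulfur to silicon. A single bond between S9 and Si3 is drawn on both sides of the arrow, and the carbon on S9 stays bonded to sulfur.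

The two reactions differ in one group. The carbon bonded to S9 carries one hydrogen and two identical substituents, and these are what is changed. In the 2-fluorophenyl member they are two 2-fluorophenyl rings, each a six-membered ring with fluorine on the ring carbon next to the point of attachment. In the ethyl member they are two ethyl groups. The carbon next to S9 neither makes nor breaks a bond, and the changed groups stand on that carbon, further off from the reacting atoms: their attached atoms lie two bonds from S9 and three from Si3.

The products are neutral silyl sulfides. S9 is bonded to the carbon and to Si3, Si3 carries three hydrogens, the former H9 among them, and both atoms are formally uncharged.

The numbers compared are barriers at B3LYP-D3(BJ)/def2-SVP in the gas phase; a barrier means, for both members, the height above the reactant at its lowest located minimum; one set of geometries, from B3LYP-D3(BJ)/def2-SVP, serves both kinds of energy, and the harmonic frequencies come from there too; at 1.0 kcal/mol or less a gap counts as too close to call; a free energy here means 298.15 K and an ideal gas at 1 atm for every molecule.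

In electronic energy the calculation gives 16.0 kcal/mol for the 2-fluorophenyl member and 16.3 kcal/mol for the ethyl member: the two lie 0.3 kcal/mol apart, too close to call.

For the 2-fluorophenyl member the barrier in free energy is 12.6 kcal/mol, for the ethyl member it is 14.3 kcal/mol; the 2-fluorophenyl member's is the lower by 1.7 kcal/mol.

With the change of the kind of energy the 2-fluorophenyl member's barrier moves by -3.4 kcal/mol and the ethyl member's by -2.0 kcal/mol; the gap between the two, counted as the ethyl member's barrier less the 2-fluorophenyl member's, changes from +0.3 kcal/mol to +1.7 kcal/mol, by 1.4 kcal/mol.

Taking the counted pairs of the class together, 123 pairs of 117 reactions, by size, the median move is 2.3 kcal/mol for a barrier and 0.4 kcal/mol for a gap, and eight gaps of ten move by 0.9 kcal/mol or less; of the 50 pairs with a called gap in electronic energy the order is the same in free energy for 41, the other way round for none and too close to call for 9; this pair is one of those counted.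

For a further pair of this class, the estimate of the gap in free energy is the gap in electronic energy, to within 0.9 kcal/mol in eight cases of ten; a barrier by itself moves by 2.3 kcal/mol in the median, at least twice as far as a gap (0.4 kcal/mol); these numbers are on the change of the kind of energy alone, not on how true the harmonic treatment is.

This pair's own move of the gap, 1.4 kcal/mol, lies beyond the 0.9 kcal/mol that covers eight cases of ten; too close to call in electronic energy, the pair's order is called in free energy: the 2-fluorophenyl member has the lower barrier.

How often such an estimate holds was counted on some computed cases of the class; for further cases it may hold less often.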